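`Fc1ccccc1[C:3]#[N+:6][S-:5].COC[C:9]#[CH:7]`

Which bonds have to be made and which broken at C3, N6, S5, C7 and C9 in `Fc1ccccc1[C:3]#[N+:6][S-:5].COC[C:9]#[CH:7]>>COC[c:9]1[c:3](-c2ccccc2F)[n:6][s:5][cH:7]1`?

The step drawn here, read from left to right, is a 1,3-dipolar cycloaddition of a nitrile sulfide to an alkyne.

What are the two molecules on the left? The nitrile sulfide `Fc1ccccc1[C:3]#[N+:6][S-:5]` has C3 triple-bonded to N6, and N6 bonded to S5. N6 carries a formal positive charge and S5 a formal negative charge. C3 carries a phenyl ring, and that ring has a fluorine on the carbon next to the point of attachment. S5 has no further substituent. The alkyne `[CH:7]#[C:9]COC` has C9 triple-bonded to C7. C7 is the terminal carbon and carries one hydrogen. C9 carries a methoxymethyl group, a methylene joined to the oxygen of a methyl ether.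

What stands on the right? The one product, `COC[c:9]1[cH:7][s:5][n:6][c:3]1-c1ccccc1F`, holds a five-membered ring of three carbons, one nitrogen and one sulfur, and it has no formal charges. Going round that ring, the atoms stand in the sequence C3, N6, S5, C7, C9.

Which bonds are new? C3-C9 forms, joining the carbon end of the nitrile sulfide to the substituted alkyne carbon. S5-C7 forms, joining its sulfur end to the terminal alkyne carbon.

Which bonds are gone? No bond breaks outright. C3-N6 drops from a triple to a double bond, and C9-C7 drops from a triple to a double bond.

Where do the substituents end up? The fluorinated phenyl ring on C3 and the methoxymethyl group on C9 stand on adjacent ring atoms of the product.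

One set of geometries, optimised at B3LYP-D3(BJ)/def2-SVP, serves both levels; the energies are electronic, in the gas phase; a reaction energy is the difference between the separate, relaxed molecules of the two sides. The reaction energy of this step is -81.4 kcal/mol at B3LYP-D3(BJ)/def2-SVP, -87.8 kcal/mol at ωB97M-V/def2-TZVP; that is a shift of -6.4 kcal/mol. For this class (396 counted steps), the median shift is -6.5 kcal/mol, with eight of ten between -8.3 kcal/mol and -4.7 kcal/mol; this step, one of those counted, lies inside that span. Given a further step of the class, its reaction energy at B3LYP-D3(BJ)/def2-SVP less 6.5 kcal/mol stands for the one at ωB97M-V/def2-TZVP, usually to within 1.8 kcal/mol, that span's farthest reach from its median; such a margin covers the move from one level to the other and says nothing of the error left at the second. This step by the rule: -81.4 kcal/mol less 6.5 kcal/mol comes to -87.9 kcal/mol; at ωB97M-V/def2-TZVP the calculation gives -87.8 kcal/mol; the difference, 0.1 kcal/mol, is inside the margin.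

How often such an estimate holds was counted on some computed cases of the class; for further cases it may hold less often.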